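Which bonds have to be made and broken in `N[C:6](O)=[O:1].C#[C:4][C:7](=O)[OH:3]>>C#[C:4][C:6](N)(O)[OH:1].O=[C:7]=[O:3]`, and what barrier does the step have?

The steps of one class all share one pattern of changing bonds between the same elements; in this step a carbon-carbon bond forms, a hydrogen-oxygen bond forms, a carbon-carbon bond breaks, a hydrogen-oxygen bond breaks, a carbon-oxygen single bond becomes a double bond and a carbon-oxygen double bond becomes a single bond; the members are steps that start from two molecules, taken from a public data set and computed anew. For the class it counts which bonds change and which of them share an atom, nothing else in the molecules; no member has more than 10 non-hydrogen atoms.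

Here the bonds to make are C6-C4 and O1-H3, and the bonds to break are C7-C4 and O3-H3. Let us take the two molecules in turn. Carbamic acid carries three groups on C6: an amino group, a hydroxyl group and the doubly bonded O1. Propiolic acid has a triple bond between C4 and a terminal carbon bearing one hydrogen, and C4 is also bonded to the carboxyl carbon C7. C7 bears a carbonyl oxygen and the hydroxyl oxygen O3, and H3 is the hydrogen on O3. Neither molecule carries a formal charge as drawn. In the step, H3 passes from O3 to O1. C6-O1 drops to a single bond and C7-O3 rises to a double bond. At the transition state the reacting atoms C4, C6, O1, H3, O3 and C7 form a ring of six atoms. One product is carbon dioxide, made of C7 and its two oxygens. In the other, C6 now bears the ethynyl group through C4, the amino group and two hydroxyl groups, one of them the new O1-H3.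

Geometries from B3LYP-D3(BJ)/def2-SVP; on them electronic energies in the gas phase, barriers from the separated molecules. The barrier of this step: 47.9 kcal/mol at B3LYP/def2-SVP; 41.9 kcal/mol at B3LYP-D3(BJ)/def2-SVP; the move, -6.0 kcal/mol. That move has a median of -6.4 kcal/mol in its class (119 steps computed alike) and runs from -8.1 kcal/mol to -5.0 kcal/mol in eight of ten: this step lies inside that span. For a next step of this class computed alike, add the class's median to its barrier at B3LYP/def2-SVP and allow 1.7 kcal/mol either way for the barrier at B3LYP-D3(BJ)/def2-SVP: it held in eight of ten or more of these steps. This step's own barriers, 47.9 kcal/mol at B3LYP/def2-SVP and 41.9 kcal/mol at B3LYP-D3(BJ)/def2-SVP, differ by 6.0 kcal/mol; once the median is added the distance is 0.4 kcal/mol (the sum: 41.5 kcal/mol): within the allowance. The 119 steps counted include this step.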